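Two bonds define the step `C/[N:5]=[CH:7]/[O:8][C:2](=O)c1cccc([N+](=O)[O-])c1>>C[N:5]([CH:7]=[O:8])[C:2](=O)c1cccc([N+](=O)[O-])c1`: N5-C2 has to be made and O8-C2 has to be broken. The step drawn here, read from left to right, is a Mumm rearrangement. Each side of the arrow is a single neutral molecule, and the two are isomers. The reactant, `C/[N:5]=[CH:7]/[O:8][C:2](=O)c1cccc([N+](=O)[O-])c1`, has its acyl carbon C2 attached through oxygen: O8 bridges C2 and C7, and N5 has no bond to C2. C2 is a carbonyl carbon, and the aryl group on it is a benzene ring with a nitro group meta to the point of attachment. N5 bears a methyl group and is drawn with a double bond to C7, and C7 carries one hydrogen. The three atoms N5, C7 and O8 form a chain, with C2 at its oxygen end in the reactant and at its nitrogen end in the product. The product, `C[N:5]([CH:7]=[O:8])[C:2](=O)c1cccc([N+](=O)[O-])c1`, is an imide with a formyl group and a meta-nitrobenzoyl group on N5, beside the methyl group. O8 has lost its bond to C2 and is the carbonyl oxygen of the formyl group. As drawn, C7-O8 rises to a double bond and C7-N5 drops to a single bond. Geometries, harmonic frequencies and energies are all computed at B3LYP-D3(BJ)/def2-SVP in the gas phase; for both reaction energies the reactant side's energy is taken off the product side's: a difference between the reactant and the product, each at its lowest located minimum; the class is one in which one molecule becomes another; each species counts as an ideal gas at 1 atm, 298.15 K. For this step the calculation gives a reaction energy of -18.1 kcal/mol in electronic energy and of -16.4 kcal/mol in free energy: its correction is +1.7 kcal/mol. +0.9 kcal/mol is the entropy term by itself: with the count of molecules unchanged, translation carries over and rotation nearly so; the remaining +0.8 kcal/mol of the correction comes from zero-point energy and thermal enthalpy. For the 14,077 computed steps of whatever class in which one molecule becomes another, the largest with 26 non-hydrogen atoms, the corrections have their median at 0.0 kcal/mol; -1.7 kcal/mol to +2.8 kcal/mol holds four in five; without a class to go by, the estimate is the electronic reaction energy itself, give or take 2.8 kcal/mol. Set apart as this class, 147 counted steps show a median correction of +1.7 kcal/mol, with +1.0 kcal/mol to +2.3 kcal/mol for four in five; this step lies inside that range. The finer rule puts the reaction energy in free energy of a further step of the class at its electronic reaction energy plus 1.7 kcal/mol, margin 0.7 kcal/mol, as far as that range reaches from the median; the margins told here describe the correction's spread, not the reaction energy's accuracy. Worked on this step, the rule by the count of molecules keeps -18.1 kcal/mol; computed: -16.4 kcal/mol; 1.7 kcal/mol apart, inside the count's margin of 2.8 kcal/mol. With the class's median, -18.1 kcal/mol plus 1.7 kcal/mol, the estimate for this step, -16.4 kcal/mol, meets the computed value to the tenth; of the two the class's rule lands nearer.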